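`CC[C:8](=[CH2:9])[CH2:2][S@+:6](C)[CH-:1]C(=O)OC`

Which number is "the barrier" of this step, when one saddle point can be quoted in several ways?

C9-C1 has to be made and C2-S6 has to be broken in the step `CC[C:8](=[CH2:9])[CH2:2][S@+:6](C)[CH-:1]C(=O)OC>>CC[C:8]([CH2:9][C@@H:1](C(=O)OC)[S:6]C)=[CH2:2]`. Let us read the left side slowly. C1 carries the ester group and a formal negative charge, and it is bonded to S6. That sulfur holds a formal positive charge, a methyl group and the link to C2. C2 is bonded to C8, and C8 carries an ethyl group and the double bond to C9. On the right side, C1 is bonded to C9 and still holds S6, which is now neutral and keeps its methyl group. Along the way, C8-C2 rises to a double bond and C9-C8 drops to a single bond.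

The step drawn here, read from left to right, is a [2,3]-sigmatropic rearrangement of an allylic sulfonium or ammonium ylide.

Several numbers can be correct for one saddle point, each with its own starting point and its own level, and we will take them in turn. How high is the saddle point? From which minimum does the count begin? What becomes of the figure when the geometries stay the same and the energy method changes? And where does the step lead?

Let us fix the convention for the energies: here the level is ωB97M-V/def2-TZVP//B3LYP-D3(BJ)/def2-SVP in the gas phase, energies are told in electronic energy and a barrier is measured from the reactant at its lowest located minimum, save where something else is named. On that count, the step has an 18.6 kcal/mol barrier at ωB97M-V/def2-TZVP//B3LYP-D3(BJ)/def2-SVP in the gas phase, in electronic energy, above the reactant at its lowest located minimum.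

Now the starting point. The reactant here is a single molecule. Follow the path from the saddle point to its reactant end and you reach a minimum, which is a starting point of its own. Counted from there, the step has an 18.2 kcal/mol barrier at ωB97M-V/def2-TZVP//B3LYP-D3(BJ)/def2-SVP in the gas phase, in electronic energy, above the minimum at the reactant end of the path.

Next comes the level of theory. What does each method give for the same structures? Keeping the structures of the saddle point and of the minima on both sides as B3LYP-D3(BJ)/def2-SVP gave them, the barrier in electronic energy above the reactant at its lowest located minimum in the gas phase is 8.7 kcal/mol at B3LYP-D3(BJ)/def2-SVP, 11.9 kcal/mol at PBE0-D3(BJ)/def2-SVP, 14.6 kcal/mol at PBE0-D3(BJ)/def2-TZVP, 15.3 kcal/mol at ωB97X-D/def2-SVP and 18.6 kcal/mol at ωB97M-V/def2-TZVP.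

Each of these can also be set against the level that produced the geometries. Going from B3LYP-D3(BJ)/def2-SVP to PBE0-D3(BJ)/def2-SVP//B3LYP-D3(BJ)/def2-SVP, in electronic energy in the gas phase, raises the barrier, counted from the reactant at its lowest located minimum, by 3.2 kcal/mol. Next, going from B3LYP-D3(BJ)/def2-SVP to PBE0-D3(BJ)/def2-TZVP//B3LYP-D3(BJ)/def2-SVP, in electronic energy in the gas phase, raises the barrier, counted from the reactant at its lowest located minimum, by 5.9 kcal/mol. Finally, going from B3LYP-D3(BJ)/def2-SVP to ωB97X-D/def2-SVP//B3LYP-D3(BJ)/def2-SVP, in electronic energy in the gas phase, raises the barrier, counted from the reactant at its lowest located minimum, by 6.6 kcal/mol.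

That leaves the end of the path, the minimum in which C1 is bonded to C9. The path shows a -35.5 kcal/mol reaction energy at B3LYP-D3(BJ)/def2-SVP in the gas phase, in electronic energy, between the minima at the two ends of the path. The calculation also gives a -33.1 kcal/mol reaction energy at ωB97M-V/def2-TZVP//B3LYP-D3(BJ)/def2-SVP in the gas phase, in electronic energy, between the minima at the two ends of the path.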